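`C[CH:9]=[O:7].C[CH:3]1C[C:1]1(O)[OH:4]`

I start with the bonds. C9-C3 forms. O7-H4 forms. C3-C1 breaks. O4-H4 breaks. That is the whole list of bonds made and lost, and I keep it in front of me.

Now the molecules. One partner is the aldehyde `C[CH:9]=[O:7]`, with C9 doubly bonded to O7. The other is `C[CH:3]1C[C:1]1(O)[OH:4]`, a three-membered carbon ring. C1 of that ring carries two hydroxyl groups, and one of them is O4 with H4 on it. C3 is the ring carbon that bears the methyl group, and it is bonded directly to C1. The product is `C[CH:9]([OH:7])[CH:3](C)C[C:1](O)=[O:4]`, an open chain. The small ring is gone. C1 has become the carbon of a carboxylic acid group, and C9 now carries a hydroxyl group and is attached to C3.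

I trace the reacting atoms round: C9, O7, H4, O4, C1, C3, and back to C9. The reacting atoms form a ring of six at the transition state. Two bonds inside that loop change their order as drawn. C1-O4 rises to a double bond. C9-O7 drops to a single bond.

What do I want to know? How high is the barrier? Where on the path does the transition state lie? Does H4 leave O4 and arrive at O7 in one motion, or in two?

I need conventions before I read any number. On the bonds, bond orders are Wiberg bond orders in the IAO basis. On the energies, what follows is electronic energy at B3LYP-D3(BJ)/def2-SVP in the gas phase wherever nothing else is named, with each barrier counted from the complex of the two partners.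

I begin near the reactant end and look at where H4 stands between its two oxygens, and at the two carbon contacts of C3. In the calculation, at 24% of the stretch of the path in which the bonds change the electronic energy at B3LYP-D3(BJ)/def2-SVP in the gas phase is 23.7 kcal/mol above the complex of the two partners, with C9-C3 at 2.45 Å (bond order 0.14), O7-H4 at 1.52 Å (0.18), C3-C1 at 1.76 Å (0.69), O4-H4 at 1.01 Å (0.69).

Next I ask for the top of the path. On its position, the transition state lies at 43% of the stretch of the path in which the bonds change. The climb to it comes out as a 28.6 kcal/mol barrier in electronic energy above the complex of the two partners at B3LYP-D3(BJ)/def2-SVP in the gas phase. On the same geometries the second method has a 33.2 kcal/mol barrier in electronic energy above the complex of the two partners at ωB97M-V/def2-TZVP//B3LYP-D3(BJ)/def2-SVP in the gas phase.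

Now I go just past the top. The thing to watch is H4 again, with its distances to O4 and O7, and then C3 between C1 and C9. The computed path shows that at 49% of the stretch of the path in which the bonds change the electronic energy at B3LYP-D3(BJ)/def2-SVP in the gas phase is 26.4 kcal/mol above the complex of the two partners, with C9-C3 at 2.29 Å (bond order 0.47), O7-H4 at 1.16 Å (0.49), C3-C1 at 1.98 Å (0.33), O4-H4 at 1.25 Å (0.37).

That leaves my question about the proton. Does it go across in one motion? For these two bonds, along the path O4-H4 and O7-H4 change together.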